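`CC[N:7]=[N+:6]=[N-:5].COB(OC)[C:1]#[CH:3]`

An ethyl group sits on N7, the end of the azide `CC[N:7]=[N+:6]=[N-:5]` that bears carbon, and N5 at the other end of the azide chain carries nothing beyond N6. The alkyne `[CH:3]#[C:1]B(OC)OC` has a boron atom with two methoxy groups on C1, and its other carbon, C3, bears a hydrogen. The step as drawn is `CC[N:7]=[N+:6]=[N-:5].COB(OC)[C:1]#[CH:3]>>CC[n:7]1[n:6][n:5][cH:3][c:1]1B(OC)OC`. As drawn, from left to right, this step is a 1,3-dipolar cycloaddition of an azide to an alkyne. Two bonds form: N7-C1 joins the ethyl-bearing nitrogen of the azide to the boron-bearing carbon, and N5-C3 joins the bare nitrogen end to the carbon with the hydrogen. As drawn, N6 carries a formal positive charge and N5 a formal negative one in the azide, and C1-C3 is a triple bond in the alkyne. The product `CC[n:7]1[n:6][n:5][cH:3][c:1]1B(OC)OC` is a triazole, and what is new in it is a five-membered ring of three nitrogens and two carbons, with no formal charges. In this ring N7 bears the ethyl group, C1 bears the boron with its two methoxy groups, and C3 bears the hydrogen. Geometries from B3LYP-D3(BJ)/def2-SVP; on them electronic energies in the gas phase, barriers from the complex of the two partners. This step's barrier is 25.1 kcal/mol at M06-2X/def2-TZVP and 22.8 kcal/mol at ωB97M-V/def2-TZVP: it moves by -2.3 kcal/mol. Eight of ten of the 34 steps of its class computed alike show a move between -2.7 kcal/mol and -1.9 kcal/mol, with a median of -2.3 kcal/mol: this step lies inside that span. What carries over to a next step computed alike is the barrier at M06-2X/def2-TZVP plus the class's median, with an allowance of 0.4 kcal/mol, as an estimate of the barrier at ωB97M-V/def2-TZVP: in the class itself that held for eight of ten or more of the steps. Taken as it is, this step's barrier at M06-2X/def2-TZVP misses the one at ωB97M-V/def2-TZVP by 2.3 kcal/mol; the class's median added gives a sum of 22.8 kcal/mol, 0.0 kcal/mol away: within the allowance. This step is itself among the 34 steps counted.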